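At the saddle point of this step, which have moved: the new carbon-carbon bonds or the ring bonds to nitrogen?

I start from the drawing: `FC(F)[c:7]1nc[cH:1][n:3][n:5]1.CC(=O)C(C)(C)[C:6]#[CH:8]>>CC(=O)C(C)(C)[c:6]1[cH:1]cn[c:7](C(F)F)[cH:8]1.[N:3]#[N:5]`. The step drawn here, read from left to right, is a Diels-Alder reaction of a triazine or pyridazine with an alkyne in which dinitrogen leaves in the same kinetic step. From the saddle point the path followed at this level leads down to the aromatic ring and dinitrogen; at the bicyclic adduct's geometry, far below the saddle point, it crosses a nearly flat shelf, falling only a little, without stopping at a minimum: on this path cycloaddition and loss of dinitrogen are one step.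

I fix the cast before any geometry. Partner A is `FC(F)[c:7]1nc[cH:1][n:3][n:5]1`, which bears C1, N3, N5 and C7, and partner B is `[CH:8]#[C:6]C(C)(C)C(C)=O`, which bears C6 and C8. Partner A is a six-membered ring with three nitrogens. C7 carries the difluoromethyl group. C1 carries a hydrogen. In partner B, C8 is the alkyne end with its hydrogen. C6 carries a quaternary carbon with two methyl groups and an acetyl group.

Now I read off the changes. Two bonds form: C7-C8 and C1-C6. Two bonds break: C7-N5 and N3-C1. N3 and N5 leave as dinitrogen.

I need to know how the two partners face each other electronically. Which pair of frontier orbitals stands closer? The gap from the HOMO of partner A to the LUMO of partner B at B3LYP-D3(BJ)/def2-SVP, 6.3 eV, is larger than the gap from the HOMO of partner B to the LUMO of partner A at B3LYP-D3(BJ)/def2-SVP, 4.1 eV.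

Three questions stay open. How long is each bond at the saddle point? How far has each one come? In what order do they change?

I take the geometry next. The saddle point shows lengths of 2.12 Å for C7-C8 and 2.27 Å for C1-C6 and 1.38 Å for C7-N5 and 1.37 Å for N3-C1 at the transition state. Now I look back to the start of the path. The ring bonds began with C7-N5 at 1.33 Å at the reactant end of the path and N3-C1 at 1.33 Å. Then I look ahead to the end of the path. The new bonds finish with C7-C8 at 1.40 Å at the product end of the path and C1-C6 at 1.41 Å.

Lengths are one measure, and I want a second. By bond order is meant the Wiberg bond order in the IAO basis, by charge the IAO charge, at B3LYP-D3(BJ)/def2-SVP. C7-C8 has made 26% of its change in bond order at the transition state, and C1-C6 has made 22% of its change in bond order. C7-N5 has made 16% of its change in bond order, and N3-C1 has made 13% of its change in bond order. The four forming and breaking bonds have made 19% of their change in bond order on average, and the saddle point is early.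

Now the sequence. Along the path C7-C8 changes before C7-N5, and along the path C1-C6 changes before N3-C1. Along the path C7-N5 and N3-C1 change together. The path runs in two stages through a single transition state, with no minimum between them.

Which bonds carry the motion across the saddle? The calculation finds a single imaginary frequency of 468i cm-1. Of the stretching of the four forming and breaking bonds in the imaginary mode, C7-C8 makes up 55%. Of the stretching of the four forming and breaking bonds in the imaginary mode, C1-C6 makes up 43%.

Only now do I ask about height. Energies are given in electronic energy at ωB97M-V/def2-TZVP//B3LYP-D3(BJ)/def2-SVP in the gas phase and a barrier is counted from the complex of the two partners, unless something else is named. The climb comes out as a barrier of 25.4 kcal/mol in electronic energy above the complex of the two partners at ωB97M-V/def2-TZVP//B3LYP-D3(BJ)/def2-SVP in the gas phase.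

What does it cost to bend each partner into shape? The electronic distortion energy of partner B at B3LYP-D3(BJ)/def2-SVP in the gas phase, 13.0 kcal/mol, is smaller than that of partner A, 22.4 kcal/mol. I set that cost against the contact between the bent partners. The 22.4 kcal/mol of electronic energy to distort partner A, the 13.0 kcal/mol of electronic energy to distort partner B and the electronic interaction energy of -21.7 kcal/mol between them add up to the barrier of 13.7 kcal/mol in electronic energy above the separated molecules at B3LYP-D3(BJ)/def2-SVP in the gas phase.

Where does the step end? The path closes with a reaction energy of -99.8 kcal/mol in electronic energy between the minima at the two ends of the path at ωB97M-V/def2-TZVP//B3LYP-D3(BJ)/def2-SVP in the gas phase.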